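The reacting atoms of `C[c:5]1nc[cH:4][n:9][n:3]1` carry different neighbours. C5 bears the methyl group and lies between N3 and a third ring nitrogen. C4 bears a hydrogen and is bonded to N9, and N3 and N9 are bonded to each other. In `[CH:7]#[CH:8]`, C7 and C8 each bear one hydrogen.

What has to change? The reaction as drawn is `C[c:5]1nc[cH:4][n:9][n:3]1.[CH:7]#[CH:8]>>C[c:5]1nc[cH:4][cH:8][cH:7]1.[N:9]#[N:3]`. The bonds C5-C7 and C4-C8 form, while C5-N3 and N9-C4 break. The step drawn here, read from left to right, is a Diels-Alder reaction of a triazine or pyridazine with an alkyne in which dinitrogen leaves in the same kinetic step. From the saddle point the path followed at this level leads down to the aromatic ring and N2 and passes the bicyclic adduct's geometry without stopping at a minimum.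

How high should the barrier be, and how much energy should the step release? From the structures one would expect the three ring nitrogens to make the ring a good acceptor. The forecaster reasoned that the filled orbital of the alkyne would feed the empty orbital of the ring. The forecaster argued that acetylene without a donor group would leave the orbital gap fairly large. The methyl group on C5 was thought to work slightly against this pairing. Losing the weak aromatic character of the ring should cost some energy as well. For the overall change, the forecaster reasoned that weak links in the ring would be traded for the very strong triple bond of dinitrogen and an aromatic ring. The step should therefore run strongly downhill.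

So how high is the climb? The level is ωB97M-V/def2-TZVP//B3LYP-D3(BJ)/def2-SVP in the gas phase and the energies are given in electronic energy, unless something else is named; a barrier is counted from the separated molecules. The saddle point comes with a barrier in electronic energy above the separated molecules at ωB97M-V/def2-TZVP//B3LYP-D3(BJ)/def2-SVP in the gas phase that comes to 23.8 kcal/mol. On the height of this climb, the blind forecast of 29.0 kcal/mol for the barrier in electronic energy above the separated molecules at ωB97M-V/def2-TZVP//B3LYP-D3(BJ)/def2-SVP in the gas phase lies 5.2 kcal/mol over the calculated value.

From where is it counted? Two molecules offer two starting points: the separated molecules, and the complex that they form. The second count gives a barrier in electronic energy above the complex of the two partners at ωB97M-V/def2-TZVP//B3LYP-D3(BJ)/def2-SVP in the gas phase that comes to 27.1 kcal/mol. The gap between the two starting points can also be read at the level of the geometries. Counted from the complex of the two partners the barrier in electronic energy at B3LYP-D3(BJ)/def2-SVP in the gas phase is 4.3 kcal/mol higher than counted from the separated molecules. The depth of the complex is no sharp number here: in a double-zeta basis close partners borrow each other's basis functions, and that lowers both the complex and the transition state by a few kcal/mol against the separated molecules.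

What does the method do to the same structures? Keeping the structures of the saddle point and of the minima on both sides as B3LYP-D3(BJ)/def2-SVP gave them, the barrier in electronic energy above the separated molecules in the gas phase is 20.4 kcal/mol at B3LYP-D3(BJ)/def2-SVP, 23.1 kcal/mol at B3LYP-D3(BJ)/def2-TZVP, 23.5 kcal/mol at M06-2X/def2-TZVP and 23.8 kcal/mol at ωB97M-V/def2-TZVP. A change of basis set within one functional comes first: going from B3LYP-D3(BJ)/def2-SVP to B3LYP-D3(BJ)/def2-TZVP//B3LYP-D3(BJ)/def2-SVP, in electronic energy in the gas phase, raises the barrier, counted from the separated molecules, by 2.7 kcal/mol. With a different functional and the same basis set as that step, going from B3LYP-D3(BJ)/def2-SVP to M06-2X/def2-TZVP//B3LYP-D3(BJ)/def2-SVP, in electronic energy in the gas phase, raises the barrier, counted from the separated molecules, by 3.1 kcal/mol.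

What does a surrounding continuum do? One solvent appears under a single model, and going from the gas phase to a conductor-like polarizable continuum model of acetonitrile at B3LYP-D3(BJ)/def2-SVP, in electronic energy, moves the barrier, counted from the separated molecules, by 0.6 kcal/mol, which counts as about the same. The other solvent appears under two models: going from the gas phase to a conductor-like polarizable continuum model of toluene at B3LYP-D3(BJ)/def2-SVP, in electronic energy, moves the barrier, counted from the separated molecules, by 0.4 kcal/mol, which counts as about the same, and going from the gas phase to the SMD (solvation model based on density) continuum model of toluene at B3LYP-D3(BJ)/def2-SVP, in electronic energy, raises the barrier, counted from the separated molecules, by 1.3 kcal/mol.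

Where does the step lead? The geometry level gives a -98.5 kcal/mol reaction energy in electronic energy between the minima at the two ends of the path at B3LYP-D3(BJ)/def2-SVP in the gas phase. The path has a -99.9 kcal/mol reaction energy in electronic energy between the minima at the two ends of the path at ωB97M-V/def2-TZVP//B3LYP-D3(BJ)/def2-SVP in the gas phase. The step shows a -101.3 kcal/mol reaction energy in electronic energy between the separate, relaxed molecules of the two sides at ωB97M-V/def2-TZVP//B3LYP-D3(BJ)/def2-SVP in the gas phase. The blind forecast of -80.0 kcal/mol for the reaction energy in electronic energy between the separate, relaxed molecules of the two sides at ωB97M-V/def2-TZVP//B3LYP-D3(BJ)/def2-SVP in the gas phase lies 21.3 kcal/mol over the calculated value.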